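I start with what is drawn: `[CH:5]#[N+:8][CH2-:4].C/[CH:6]=[CH:7]\CC#N>>C[C@@H:6]1[CH2:4][N:8]=[CH:5][C@@H:7]1CC#N`. On the left, C5 carries one hydrogen and is triple-bonded to N8. N8 holds the formal positive charge. C4 is a methylene end with the formal negative charge, and it sits on N8. In the alkene, C6 carries a methyl group. C7 carries a methylene group, and the cyano group hangs on that methylene.

As drawn, from left to right, this step is a 1,3-dipolar cycloaddition of a nitrile ylide to an alkene.

Two bonds form: C5-C7 and C4-C6. C7-C6 drops to a single bond, and C5-N8 drops from a triple to a double bond. The product is drawn with a five-membered ring.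

Now I need a height for this step. What do I call the barrier? How far does that number move with the kind of energy? How far with the level, and how far with the medium? I fix my reference before I answer any of that.

The setting, unless another is named: electronic energy, ωB97M-V/def2-TZVP//B3LYP-D3(BJ)/def2-SVP, the gas phase, with a barrier measured from the separated molecules. The calculation arrives at a barrier of 7.1 kcal/mol above the separated molecules, in electronic energy at ωB97M-V/def2-TZVP//B3LYP-D3(BJ)/def2-SVP in the gas phase.

I go through the kinds of energy one at a time. Zero-point energy is the vibrational energy that a molecule keeps even in its lowest state. With that term I reach a barrier of 8.7 kcal/mol above the separated molecules, in electronic energy with zero-point energy at ωB97M-V/def2-TZVP//B3LYP-D3(BJ)/def2-SVP in the gas phase. At B3LYP-D3(BJ)/def2-SVP in the gas phase, electronic energy with zero-point energy in place of electronic energy raises the barrier, counted from the separated molecules, by 1.6 kcal/mol.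

Enthalpy is next, and I place it at a barrier of 7.9 kcal/mol above the separated molecules, in enthalpy at ωB97M-V/def2-TZVP//B3LYP-D3(BJ)/def2-SVP in the gas phase. At B3LYP-D3(BJ)/def2-SVP in the gas phase, enthalpy in place of electronic energy moves the barrier, counted from the separated molecules, by 0.8 kcal/mol: the two values count as about the same.

Then free energy, where I find a barrier of 21.1 kcal/mol above the separated molecules, in free energy (harmonic, 1 atm) at ωB97M-V/def2-TZVP//B3LYP-D3(BJ)/def2-SVP in the gas phase. At B3LYP-D3(BJ)/def2-SVP in the gas phase, free energy (harmonic, 1 atm) in place of electronic energy raises the barrier, counted from the separated molecules, by 14.0 kcal/mol. I treat the low modes differently and get a barrier of 21.2 kcal/mol above the separated molecules, in free energy (low modes after Grimme, 1 atm) at ωB97M-V/def2-TZVP//B3LYP-D3(BJ)/def2-SVP in the gas phase. I go back to the harmonic treatment and move the standard state, which gives a barrier of 19.2 kcal/mol above the separated molecules, in free energy (harmonic, 1 M) at ωB97M-V/def2-TZVP//B3LYP-D3(BJ)/def2-SVP in the gas phase. With both changes in place I have a barrier of 19.3 kcal/mol above the separated molecules, in free energy (low modes after Grimme, 1 M) at ωB97M-V/def2-TZVP//B3LYP-D3(BJ)/def2-SVP in the gas phase.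

Now I keep the geometries and swap the method. With the saddle point and the minima on both sides kept as optimised at B3LYP-D3(BJ)/def2-SVP, the barrier in electronic energy above the separated molecules in the gas phase comes to 4.1 kcal/mol at B3LYP-D3(BJ)/def2-SVP, 6.2 kcal/mol at B3LYP-D3(BJ)/def2-TZVP, 4.7 kcal/mol at PBE0-D3(BJ)/def2-TZVP, 6.6 kcal/mol at ωB97X-D/def2-SVP and 7.1 kcal/mol at ωB97M-V/def2-TZVP. I take the shifts one at a time, each against the geometry's own level. From B3LYP-D3(BJ)/def2-SVP to B3LYP-D3(BJ)/def2-TZVP//B3LYP-D3(BJ)/def2-SVP the barrier, counted from the separated molecules, rises by 2.1 kcal/mol; both barriers are in electronic energy in the gas phase. Next, from B3LYP-D3(BJ)/def2-SVP to PBE0-D3(BJ)/def2-TZVP//B3LYP-D3(BJ)/def2-SVP the barrier, counted from the separated molecules, moves by 0.6 kcal/mol: the two values count as about the same; both barriers are in electronic energy in the gas phase. Then, from B3LYP-D3(BJ)/def2-SVP to ωB97X-D/def2-SVP//B3LYP-D3(BJ)/def2-SVP the barrier, counted from the separated molecules, rises by 2.5 kcal/mol; both barriers are in electronic energy in the gas phase.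

Last comes the medium. Going from the gas phase to a conductor-like polarizable continuum model of toluene at B3LYP-D3(BJ)/def2-SVP, in electronic energy, raises the barrier, counted from the separated molecules, by 1.8 kcal/mol. With the second model of that solvent, going from the gas phase to the SMD (solvation model based on density) continuum model of toluene at B3LYP-D3(BJ)/def2-SVP, in electronic energy, raises the barrier, counted from the separated molecules, by 1.8 kcal/mol. I change the solvent now. Going from the gas phase to a conductor-like polarizable continuum model of acetonitrile at B3LYP-D3(BJ)/def2-SVP, in electronic energy, raises the barrier, counted from the separated molecules, by 3.3 kcal/mol. With its second model, going from the gas phase to the SMD (solvation model based on density) continuum model of acetonitrile at B3LYP-D3(BJ)/def2-SVP, in electronic energy, raises the barrier, counted from the separated molecules, by 3.2 kcal/mol.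

Where does the step lead?

I find a -63.0 kcal/mol reaction energy between the minima at the two ends of the path, in electronic energy at B3LYP-D3(BJ)/def2-SVP in the gas phase. I also find a -69.6 kcal/mol reaction energy between the minima at the two ends of the path, in electronic energy at ωB97M-V/def2-TZVP//B3LYP-D3(BJ)/def2-SVP in the gas phase.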